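Bonds to make in `FC(F)(F)[C:7]#[N+:9][O-:8].CC[C:4](C)=[S:6]>>CC[C@:4]1(C)[O:8][N:9]=[C:7](C(F)(F)F)[S:6]1`: C7-S6 and O8-C4 form, and no bond is cut outright. One partner is a nitrile oxide. Its C7 carries a trifluoromethyl group and is triple-bonded to N9, which has a formal plus charge, while N9 is joined to O8, which has a formal minus charge. The other partner is a thioketone: C4 is double-bonded to S6 and bears a methyl group and an ethyl group. The new connections join the two ends of the nitrile oxide to the two atoms of the thiocarbonyl group, and at the transition state the reacting atoms form a ring of five atoms. C7-N9 drops to a double bond, S6-C4 drops to a single bond, and the formal charges on N9 and O8 are gone. New in the product is a ring of five atoms with no formal charge on any of them. C4 now bears O8 and S6 and is a stereocentre as drawn, and C7 now bears S6.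
We have computed 34 reactions of this reaction's class ourselves and counted them into a card (the numbers of one class's reactions, counted together); as drawn, each of them is a 1,3-dipolar cycloaddition of a nitrile oxide to a thiocarbonyl group; they all pair a nitrile oxide with a thioaldehyde whose thioformyl group stands on a saturated carbon or an aromatic ring, or a thioketone; they have 11 to 21 non-hydrogen atoms in all. Electronic energies throughout, at ωB97M-V/def2-TZVP//B3LYP-D3(BJ)/def2-SVP in the gas phase; barriers are measured from the separated molecules. With 3.5 kcal/mol as their median, eight of ten of the card's barriers fall between 1.7 kcal/mol and 5.5 kcal/mol. For a member left out, the estimate by the others' median lies 1.2 kcal/mol from its calculated barrier on the mean; it comes within two kcal/mol for 79% of the members. Estimated from the other members alone, this reaction's barrier is 3.5 kcal/mol. Computed, this reaction's barrier comes to 4.6 kcal/mol. This barrier lies inside the span in which eight of ten of the card's barriers lie. By 1.1 kcal/mol the estimate is too low: a miss about as large as the card's mean error, 1.2 kcal/mol. At the saddle point, for C7-S6 the card's middle eight tenths run from 2.35 Å to 2.49 Å, the card's estimate is 2.43 Å, the calculated length 2.42 Å; for O8-C4 the card's middle eight tenths run from 2.34 Å to 2.57 Å, the card's estimate is 2.47 Å, the calculated length 2.57 Å.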